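Look at the two molecules as drawn, and ask yourself what sits at each reacting atom: `[CH:4]#[N+:9][S-:5].CC(=O)O[C:3]1=[CH:7]CCC1>>CC(=O)O[C@:3]12CCC[C@H:7]1[S:5][N:9]=[CH:4]2`. The step drawn here, read from left to right, is a 1,3-dipolar cycloaddition of a nitrile sulfide to an alkene. What do you find in the nitrile sulfide? C4 carries one hydrogen and a triple bond to N9, N9 bears the formal positive charge, and S5, bonded to N9, bears the formal negative charge. And in the alkene? You have a five-membered carbon ring with the double bond C3-C7 inside it. C3 carries the oxygen of an acetate ester, and C7 carries one hydrogen. Each of these two carbons also has a methylene of the ring as its neighbour. Which bonds change? C4-C3 forms, joining the carbon end of the nitrile sulfide to the carbon with the ester oxygen, and S5-C7 forms, joining sulfur to the carbon with the hydrogen. C3-C7 drops to a single bond, and C4-N9 drops to a double bond. What do you get? A new five-membered ring of C3, C4, N9, S5 and C7, fused to the carbon ring through C3-C7, with neither formal charge left. C3 and C7 are both stereocentres as drawn. No structure was relaxed in a solvent model: each such model acts on the gas-phase geometries as they are; every barrier here is an electronic energy at B3LYP-D3(BJ)/def2-SVP; a barrier is counted from the separated molecules. This step's barrier stands at 4.3 kcal/mol in the gas phase and at 8.0 kcal/mol in a conductor-like polarizable continuum model of acetonitrile: the change of medium shifts the barrier by +3.7 kcal/mol. With 570 steps of this class counted, this change of medium moves the barrier by +2.6 kcal/mol in the median; +1.7 kcal/mol to +4.4 kcal/mol covers eight of ten steps; this step is one of the counted; it lies within that span. Turning to a further step of this class, the barrier in the conductor-like model of acetonitrile is estimated as the one in the gas phase plus 2.6 kcal/mol; that estimate has a margin of 1.8 kcal/mol (so far does the span reach from its median); the margin speaks of the shift alone and leaves open whether the continuum model is right; with 1.8 kcal/mol of margin on 2.6 kcal/mol, eight cases of ten share the sign of the shift, while its size runs from +1.7 kcal/mol to +4.4 kcal/mol. With this step's own numbers the rule reads 4.3 kcal/mol plus 2.6 kcal/mol, or 6.9 kcal/mol; the calculation in the conductor-like model of acetonitrile gives 8.0 kcal/mol, and that leaves 1.1 kcal/mol, inside the margin; the barrier in the gas phase, left as it is, lies 3.7 kcal/mol from the value computed in the conductor-like model of acetonitrile.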